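`C[C:5](N)=[O:2].N/[CH:7]=[CH:4]\[OH:6]`

Look at the ring of six atoms in which the bonds change at the saddle point: C5, C7, C4, O6, H6 and O2. You can trace it yourself in `C[C:5](N)=[O:2].N/[CH:7]=[CH:4]\[OH:6]>>C[C:5](N)([OH:2])[CH:7](N)[CH:4]=[O:6]`.

What does each partner bring? The amide `C[C:5](N)=[O:2]` brings its carbonyl group, C5 and O2. The enol `N/[CH:7]=[CH:4]\[OH:6]` brings C7, C4, O6 and the hydroxyl hydrogen H6.

Now read the changes off the drawn structures. C5-C7 forms, and it joins the two molecules. O6-H6 breaks and O2-H6 forms, so the hydrogen passes from one oxygen to the other. Within the enol, C4-C7 drops to a single bond and C4-O6 rises to a double bond, which leaves an aldehyde group in `C[C:5](N)([OH:2])[CH:7](N)[CH:4]=[O:6]`. The carbonyl bond C5-O2 drops to a single bond, and O2 ends as a hydroxyl oxygen.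

How high is the climb to this saddle point? Before any energy you need the convention: the level is B3LYP-D3(BJ)/def2-SVP in the gas phase and the energies are given in electronic energy, unless something else is named; a barrier is counted from the separated molecules. The saddle point and the minima on both sides were optimised at that level, and the two other levels are single points on those structures. How much does the number move when the level changes?

Take the shifts, one level after the other. The calculation gives that going from B3LYP-D3(BJ)/def2-SVP to M06-2X/def2-TZVP//B3LYP-D3(BJ)/def2-SVP, in electronic energy in the gas phase, raises the barrier, counted from the separated molecules, by 6.3 kcal/mol. And the third level? Here the calculation gives that going from B3LYP-D3(BJ)/def2-SVP to ωB97M-V/def2-TZVP//B3LYP-D3(BJ)/def2-SVP, in electronic energy in the gas phase, raises the barrier, counted from the separated molecules, by 8.2 kcal/mol.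

Now you are ready for the barriers themselves, in the same order of levels. According to the calculation, keeping the structures of the saddle point and of the minima on both sides as B3LYP-D3(BJ)/def2-SVP gave them, the barrier in electronic energy above the separated molecules in the gas phase is 16.2 kcal/mol at B3LYP-D3(BJ)/def2-SVP, 22.4 kcal/mol at M06-2X/def2-TZVP and 24.4 kcal/mol at ωB97M-V/def2-TZVP.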